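Two methyl groups and a hydrogen sit on the boron, and a branched alkyl group sits on the carbonyl carbon, in the step drawn as `CCC[C@H](C)[CH:5]=[O+:1][BH-:6](C)C>>CCC[C@H](C)[CH2:5][O:1][B:6](C)C`. The step drawn here, read from left to right, is a hydride shift from boron to carbon in the Lewis adduct of a borane and a carbonyl compound. The reactant, `CCC[C@H](C)[CH:5]=[O+:1][BH-:6](C)C`, is the adduct of an aldehyde and dimethylborane. Its carbonyl carbon C5 carries one hydrogen and a stereocentre, and that stereocentre bears a methyl group and a propyl chain. O1 is double-bonded to C5, singly bonded to B6, and holds the formal positive charge. B6 is four-coordinate, holds the formal negative charge and bears H6. The product, `CCC[C@H](C)[CH2:5][O:1][B:6](C)C`, is an alkoxyborane without formal charges, in which B6 is three-coordinate and C5 is a methylene carbon carrying the former H6. H6 leaves B6 and passes to C5: B6-H6 breaks and H6-C5 forms as a new bond. C5-O1 drops to a single bond. The structures are the gas-phase ones throughout, and a solvent model is laid on them in single-point calculations; every barrier here is an electronic energy at B3LYP-D3(BJ)/def2-SVP; a barrier is counted from the reactant at its lowest located minimum. For this step the calculation gives a barrier of 13.4 kcal/mol in the gas phase and of 16.1 kcal/mol in a conductor-like polarizable continuum model of acetonitrile; that makes a shift of +2.7 kcal/mol. Looking at all 257 counted steps of this class, the barrier shifts by a median of +2.8 kcal/mol, in eight of ten steps by +2.0 kcal/mol to +3.4 kcal/mol; this step belongs to those counted and lies within that span. When a further step of the class is taken up, its barrier in the gas phase plus 2.8 kcal/mol stands for the one in the conductor-like model of acetonitrile, the margin being 0.8 kcal/mol, the farthest that the span runs from its median; the margin is as wide as the shift scatters in the class and says nothing of a model's accuracy. This step's barrier by the rule is 13.4 kcal/mol plus 2.8 kcal/mol, which is 16.2 kcal/mol, beside 16.1 kcal/mol computed in the conductor-like model of acetonitrile; the gap, 0.1 kcal/mol, lies inside the margin; had nothing been added, 2.7 kcal/mol would lie between the two.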